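I start with the bonds to make and break: in `CCCCC[S@@H+:9][Si-:2](C)C>>CCCCC[S:9][SiH:2](C)C`, Si2-H9 forms and S9-H9 breaks. As drawn, from left to right, this step is a shift of a hydrogen from sulfur to silicon in the Lewis adduct of a silylene with a single thiol molecule, the second half of the insertion into the S-H bond, computed in the gas phase.

Now I read the structures. On the left, S9 carries the five-carbon chain, H9 and Si2, and it bears the formal plus charge. Si2 carries two methyl groups and the formal minus charge. On the right, both formal charges are gone. The former H9 is bonded to Si2, and S9 keeps the chain and stays bonded to Si2. So one hydrogen changes atoms and nothing else is cut.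

There is one saddle point here. What does crossing it cost? And which number do I call the barrier? Which kind of energy, which level, which medium? I fix a convention now.

Unless the sentence names something else, read every energy as electronic energy at ωB97M-V/def2-TZVP on geometries from B3LYP-D3(BJ)/def2-SVP in the gas phase and every barrier as measured from the reactant at its lowest located minimum. The hydrogen shift carries a 13.8 kcal/mol barrier at ωB97M-V/def2-TZVP//B3LYP-D3(BJ)/def2-SVP in the gas phase, in electronic energy, above the reactant at its lowest located minimum.

Now I walk through the kinds of energy, one at a time. Zero-point energy is the next term. I write down an 11.8 kcal/mol barrier at ωB97M-V/def2-TZVP//B3LYP-D3(BJ)/def2-SVP in the gas phase, in electronic energy with zero-point energy, above the reactant at its lowest located minimum. Now enthalpy. The step has an 11.6 kcal/mol barrier at ωB97M-V/def2-TZVP//B3LYP-D3(BJ)/def2-SVP in the gas phase, in enthalpy, above the reactant at its lowest located minimum.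

The free energy of activation is the free-energy difference between the transition state and the reactant, the quantity that enters the rate constant. I note an 11.5 kcal/mol barrier at ωB97M-V/def2-TZVP//B3LYP-D3(BJ)/def2-SVP in the gas phase, in free energy (harmonic, 1 atm), above the reactant at its lowest located minimum. The low modes get their own treatment in the next number, and I note an 11.8 kcal/mol barrier at ωB97M-V/def2-TZVP//B3LYP-D3(BJ)/def2-SVP in the gas phase, in free energy (low modes after Grimme, 1 atm), above the reactant at its lowest located minimum. The standard state is the last switch. With it I read an 11.5 kcal/mol barrier at ωB97M-V/def2-TZVP//B3LYP-D3(BJ)/def2-SVP in the gas phase, in free energy (harmonic, 1 M), above the reactant at its lowest located minimum, and beside it an 11.8 kcal/mol barrier at ωB97M-V/def2-TZVP//B3LYP-D3(BJ)/def2-SVP in the gas phase, in free energy (low modes after Grimme, 1 M), above the reactant at its lowest located minimum.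

Next I hold the structures still and change the method. Keeping the structures of the saddle point and of the minima on both sides as B3LYP-D3(BJ)/def2-SVP gave them, the barrier in electronic energy above the reactant at its lowest located minimum in the gas phase is 10.3 kcal/mol at B3LYP-D3(BJ)/def2-SVP, 11.1 kcal/mol at B3LYP-D3(BJ)/def2-TZVP, 10.1 kcal/mol at PBE0-D3(BJ)/def2-TZVP, 12.3 kcal/mol at ωB97X-D/def2-TZVP and 13.8 kcal/mol at ωB97M-V/def2-TZVP. I take the changes one by one. I begin with the basis set alone: going from B3LYP-D3(BJ)/def2-SVP to B3LYP-D3(BJ)/def2-TZVP//B3LYP-D3(BJ)/def2-SVP, in electronic energy in the gas phase, moves the barrier, counted from the reactant at its lowest located minimum, by 0.8 kcal/mol: the two values count as about the same. Then I swap the functional as well: going from B3LYP-D3(BJ)/def2-SVP to PBE0-D3(BJ)/def2-TZVP//B3LYP-D3(BJ)/def2-SVP, in electronic energy in the gas phase, moves the barrier, counted from the reactant at its lowest located minimum, by 0.2 kcal/mol: the two values count as about the same. One more functional remains: going from B3LYP-D3(BJ)/def2-SVP to ωB97X-D/def2-TZVP//B3LYP-D3(BJ)/def2-SVP, in electronic energy in the gas phase, raises the barrier, counted from the reactant at its lowest located minimum, by 2.0 kcal/mol.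

That leaves the medium. What does a continuum do to the climb? I have two solvents, with two models each. The barrier, counted from the reactant at its lowest located minimum, rises by 3.4 kcal/mol on the way from the gas phase into a conductor-like polarizable continuum model of acetonitrile, at B3LYP-D3(BJ)/def2-SVP, in electronic energy, and the barrier, counted from the reactant at its lowest located minimum, rises by 3.1 kcal/mol on the way from the gas phase into the SMD (solvation model based on density) continuum model of acetonitrile, at B3LYP-D3(BJ)/def2-SVP, in electronic energy. The barrier, counted from the reactant at its lowest located minimum, rises by 1.8 kcal/mol on the way from the gas phase into a conductor-like polarizable continuum model of toluene, at B3LYP-D3(BJ)/def2-SVP, in electronic energy, and the barrier, counted from the reactant at its lowest located minimum, rises by 1.2 kcal/mol on the way from the gas phase into the SMD (solvation model based on density) continuum model of toluene, at B3LYP-D3(BJ)/def2-SVP, in electronic energy.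

Where does the step lead? The step ends with a -52.3 kcal/mol reaction energy at B3LYP-D3(BJ)/def2-SVP in the gas phase, in electronic energy, between the minima at the two ends of the path. The path closes with a -54.9 kcal/mol reaction energy at ωB97M-V/def2-TZVP//B3LYP-D3(BJ)/def2-SVP in the gas phase, in electronic energy, between the minima at the two ends of the path.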